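`O[c+:7]1[n-:1][cH:3][n:9][nH:6]1`

Two ring bonds have to go in this step: C7-N6 breaks and N1-C3 breaks. No new bond is made between atoms that were apart. The reactant `O[c+:7]1[n-:1][cH:3][n:9][nH:6]1` is a ring of five atoms, C7, N1, C3, N9 and N6, in which C7 carries a hydroxyl group and a formal positive charge, N1 a formal negative charge, C3 one hydrogen and N6 one hydrogen. Cutting the ring at the two named bonds leaves two fragments. One keeps C7, N1 and the hydroxyl group and is drawn as `O[C:7]#[N:1]`, with a triple bond between C7 and N1. The other keeps C3, N9 and N6 and is drawn as `[N+:9](#[CH:3])[NH-:6]`, with a triple bond between C3 and N9, a positive charge on N9 and a negative charge on N6. All five ring atoms take part, so the reacting atoms of the transition state form a ring of five atoms.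

The drawn structures leave several things open. How high does the energy stand when the ring is cut in two places? Where on the path does the transition state lie? Do the two breaking bonds change in a single stage or in separate ones, and how do they stand relative to each other at the top?

Two conventions are needed to follow the path. For the bonds, charges are IAO charges and bond orders are Wiberg bond orders in the IAO basis. For the energies, the level is B3LYP-D3(BJ)/def2-SVP in the gas phase and the energies are given in electronic energy, unless something else is named; a barrier is counted from the minimum at the reactant end of the path.

The place to begin is the reactant end, with the two ring bonds that are to be cut and the energy that goes with them. The calculation gives a point where, 3% into the stretch of the path in which the bonds change, the electronic energy at B3LYP-D3(BJ)/def2-SVP in the gas phase stands at 9.0 kcal/mol above the minimum at the reactant end of the path; C7-N6 is 1.39 Å long (bond order 1.17), N1-C3 is 1.50 Å long (1.16).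

The next thing to look at is the top of the profile, again through the same two bonds and their bond orders. There, 75% into that stretch the energy stands at 99.9 kcal/mol; C7-N6 is 2.13 Å long (bond order 0.25), N1-C3 is 2.34 Å long (0.20). On the location of the saddle point, the calculation finds that the transition state lies at 76% of the stretch of the path in which the bonds change. Judged by how far the bond changes have come, the transition state is late.

What remains is the question of how the two cuts are spread over the path. According to the calculation, along the path the bonds change in one stage. For the comparison of the two bonds at the top, at the transition state, N1-C3 and C7-N6 are about equally far along.

The height of the climb can now be stated. The calculation gives a 99.9 kcal/mol barrier in electronic energy above the minimum at the reactant end of the path at B3LYP-D3(BJ)/def2-SVP in the gas phase. Single-point energies on the same geometries give a 104.6 kcal/mol barrier in electronic energy above the minimum at the reactant end of the path at ωB97M-V/def2-TZVP//B3LYP-D3(BJ)/def2-SVP in the gas phase.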